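On seeing `COC(=O)C[N+:1](=[CH2:2])[O-:4].O=[N+]([O-])[CH:8]=[CH2:5]>>COC(=O)C[N:1]1[CH2:2][CH2:5][C@@H:8]([N+](=O)[O-])[O:4]1`, the forecaster thought that the nitro group on C8 would activate the alkene strongly. The step drawn here, read from left to right, is a 1,3-dipolar cycloaddition of a nitrone to an alkene. Partner A is `[CH2:2]=[N+:1]([O-:4])CC(=O)OC`, which bears N1, C2 and O4, and partner B is `[CH2:5]=[CH:8][N+](=O)[O-]`, which bears C5 and C8. As drawn, two new bonds form, C2-C5 and O4-C8, and a ring of five atoms closes. C2-N1 drops to a single bond, and C5-C8 drops to a single bond. The nitro group stands on C8, and the ester group stands on the arm attached to N1.

The forecaster mistook C2 for the more nucleophilic end of the dipole, which in a nitrone is the oxygen, O4. It reasoned that C5 would be the most electrophilic site of the alkene. The forecaster argued that this activated alkene and the unsubstituted C2 should make the transition state markedly asynchronous. The forecaster expected C2-C5 to be the shorter of the two forming bonds at that point. It reasoned that O4-C8 would lag because the nitro group would stabilise charge building on C8 before O4 closed. The forecaster expected a normal barrier for a concerted addition, and it assumed that the ester arm on N1 would matter little. The forecaster concluded that the transition state would be early. It reasoned that the asynchrony and the stretched oxygen-carbon distance would both point that way.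

The calculation concerns the endo transition state. The path has a single stage, and the saddle point carries a single imaginary frequency of 396i cm-1. Its geometry has C2-C5 measuring 2.04 Å at the transition state; the forecast of 2.12 Å for C2-C5 proved 0.08 Å too long, which counts as a hit. On the oxygen side the structure has O4-C8 measuring 2.25 Å, and the forecast of 2.40 Å for O4-C8 proved 0.15 Å too long, which counts as a hit. The product ring has C2-C5 measuring 1.54 Å at the product end of the path and O4-C8 measuring 1.38 Å.

Turning from distances to bonding, the charges are IAO charges and the bond orders are of Wiberg's kind, in the IAO basis, at B3LYP-D3(BJ)/def2-SVP. The forming bonds show C2-C5 with a bond order of 0.47 at the transition state and O4-C8 with a bond order of 0.26. The bonds already present in the reactants appear as C2-N1 with a bond order of 1.32, C5-C8 with a bond order of 1.46 and N1-O4 with a bond order of 1.29. In terms of progress, C2-C5 stands at 46% of its change in bond order, and O4-C8 stands at 23% of its change in bond order. The two forming bonds have made 34% of their change in bond order on average, with a synchronicity of 0.67 at the transition state. The blind forecast that the transition state would be early holds: the transition state is early. On the sequence of events, at the transition state, C2-C5 is further along than O4-C8, and along the path C2-C5 changes before O4-C8. As for the motion at the saddle point, of the stretching of the two forming bonds in the imaginary mode, C2-C5 makes up 83%.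

Between the two molecules, partner A has given up 0.13 e of charge at the transition state, and partner B has taken up 0.13 e of charge at the transition state. Among the frontier orbitals, partner A has the HOMO of partner A at -6.3 eV at B3LYP-D3(BJ)/def2-SVP, and partner B has the LUMO of partner B at -2.7 eV at B3LYP-D3(BJ)/def2-SVP. The gap from the HOMO of partner B to the LUMO of partner A at B3LYP-D3(BJ)/def2-SVP, 7.3 eV, is larger than the gap from the HOMO of partner A to the LUMO of partner B at B3LYP-D3(BJ)/def2-SVP, 3.6 eV.

For the energies, unless something else is named, barriers are counted from the separated molecules and given in electronic energy, in the gas phase, at ωB97M-V/def2-TZVP//B3LYP-D3(BJ)/def2-SVP. To reach its saddle-point geometry, partner A requires an electronic distortion energy of partner A of 14.2 kcal/mol at B3LYP-D3(BJ)/def2-SVP in the gas phase. Partner B requires an electronic distortion energy of partner B of 8.8 kcal/mol at B3LYP-D3(BJ)/def2-SVP in the gas phase. Against these costs stands an electronic interaction energy of -27.4 kcal/mol between the two distorted partners at the transition state at B3LYP-D3(BJ)/def2-SVP in the gas phase. Across the whole step the calculation gives a reaction energy of -42.7 kcal/mol in electronic energy between the separate, relaxed molecules of the two sides at ωB97M-V/def2-TZVP//B3LYP-D3(BJ)/def2-SVP in the gas phase. The climb to the saddle point comes out as a 3.7 kcal/mol barrier in electronic energy above the separated molecules at ωB97M-V/def2-TZVP//B3LYP-D3(BJ)/def2-SVP in the gas phase. The blind forecast of 9.0 kcal/mol for the barrier in electronic energy above the separated molecules at ωB97M-V/def2-TZVP//B3LYP-D3(BJ)/def2-SVP in the gas phase proved 5.3 kcal/mol too high.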